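With `CO[C@H]1[C@@H](C)[C@:6]2(c3ccccn3)[N:8]=[N:4][C@H:7]1[N:3]=[N:1]2>>CO[C@H]1[C@@H](C)[C:6](c2ccccn2)=[N:8][N:4]=[CH:7]1.[N:3]#[N:1]` on the board, the forecaster thought of a very stable diatomic leaving a bicycle. The step drawn here, read from left to right, is a retro-Diels-Alder loss of dinitrogen from the bridged adduct of an azine and an alkene or allene.

Let us read the drawing slowly, since everything we say next rests on it. The bridgeheads are C6 and C7, and three bridges span them: N1-N3 on one side, N4-N8 on another, and two saturated carbons on the third, one bearing the methoxy group and one the methyl group. C6 carries the pyridyl group, and C7 carries a hydrogen. C6-N1 and N3-C7 are the two bonds that break, and N1-N3 ends as the triple bond of dinitrogen. In the ring left behind, C6-N8 rises to a double bond, C7-N4 rises to a double bond, and N4-N8 drops to a single bond. That ring is six-membered.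

Now we follow the forecaster's reasoning. The forecaster reasoned that the step would run strongly downhill. The forecaster inferred an early transition state from this. Its breaking bonds should be only moderately stretched, and its barrier should be low. The forecaster reasoned that the pyridyl group could delocalize developing double-bond character and any transient charge at C6. The forecaster concluded that C6-N1 should stretch more than N3-C7. The forecaster guessed a distance for each of these two bonds and a figure for the barrier.

So we turn to the calculation, and we take the geometry to begin with. For C6-N1 the optimised structures have a C6-N1 distance of 1.47 Å at the reactant end of the path and a C6-N1 distance of 1.86 Å at the transition state. The forecast of 2.18 Å for C6-N1 turned out 0.32 Å too long.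

The partner bond comes next, and the computed path has an N3-C7 distance of 1.46 Å at the reactant end of the path and an N3-C7 distance of 1.74 Å at the transition state. The forecast of 2.06 Å for N3-C7 turned out 0.32 Å too long. Set side by side, N3-C7 at the transition state, 1.74 Å, is shorter than C6-N1, 1.86 Å.

Distances tell us where the atoms are, so we also want to know what the electrons are doing. By bond order is meant the Wiberg bond order in the IAO basis, by charge the IAO charge, at B3LYP-D3(BJ)/def2-SVP. The two breaking bonds come out with a bond order of 0.53 for C6-N1 at the transition state and a bond order of 0.62 for N3-C7. The departing bridge has a bond order of 2.33 for N1-N3. Around the ring we find a bond order of 1.25 for C6-N8, a bond order of 1.24 for C7-N4 and a bond order of 1.55 for N4-N8.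

We can look at the departing nitrogens atom by atom. N1 has -0.13 e on N1 at the reactant end of the path and -0.05 e on N1 at the transition state. N3 has -0.11 e on N3 at the reactant end of the path and -0.03 e on N3 at the transition state.

What is the shape of the path, and how far along it do the two breaking bonds stand? The path runs in one stage. C6-N1 stands at 46% of its change in bond order at the transition state, and N3-C7 stands at 38% of its change in bond order. The two breaking bonds have made 42% of their change in bond order on average. The blind forecast that the transition state would be early does not hold: this is a central transition state.

That leaves the energies, and we should fix our terms before writing any of them on the board. The setting, unless another is named: free energy (low modes after Grimme, 1 atm), ωB97X-D/def2-SVP//B3LYP-D3(BJ)/def2-SVP, the gas phase, with a barrier measured from the reactant at its lowest located minimum. For the whole step, the calculation arrives at a reaction energy of -51.6 kcal/mol between the separate, relaxed molecules of the two sides, in free energy (low modes after Grimme, 1 atm) at ωB97X-D/def2-SVP//B3LYP-D3(BJ)/def2-SVP in the gas phase.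

Now we surround the molecule with a continuum. The barrier, counted from the reactant at its lowest located minimum, moves by 0.3 kcal/mol on the way from the gas phase into the SMD (solvation model based on density) continuum model of acetonitrile, at B3LYP-D3(BJ)/def2-SVP, in electronic energy: the two values count as about the same. The barrier, counted from the reactant at its lowest located minimum, moves by 0.0 kcal/mol on the way from the gas phase into the SMD (solvation model based on density) continuum model of toluene, at B3LYP-D3(BJ)/def2-SVP, in electronic energy: the two values count as about the same.

Last on the board is the barrier itself, taken across the methods. Keeping the structures of the saddle point and of the minima on both sides as B3LYP-D3(BJ)/def2-SVP gave them, the barrier in free energy (low modes after Grimme, 1 atm) above the reactant at its lowest located minimum in the gas phase is 8.0 kcal/mol at B3LYP-D3(BJ)/def2-SVP, 7.7 kcal/mol at B3LYP-D3(BJ)/6-31G(d), 10.6 kcal/mol at PBE0-D3(BJ)/def2-TZVP, 11.0 kcal/mol at ωB97M-V/def2-TZVP and 12.3 kcal/mol at ωB97X-D/def2-SVP. The blind forecast of 15.0 kcal/mol for the barrier in free energy (low modes after Grimme, 1 atm) above the reactant at its lowest located minimum at ωB97X-D/def2-SVP//B3LYP-D3(BJ)/def2-SVP in the gas phase turned out 2.7 kcal/mol too high.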